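`CCC/[C:2](C)=[S+:6]/[O-:4].FC(F)[C:1]#[CH:8]`

What does this step do to its two partners, and how firm is the figure for its barrier?

The bonds change in a ring of five reacting atoms at the transition state, C2, S6, O4, C1 and C8, and the reaction as drawn is `CCC/[C:2](C)=[S+:6]/[O-:4].FC(F)[C:1]#[CH:8]>>CCC[C@@:2]1(C)[S:6][O:4][C:1](C(F)F)=[CH:8]1`. Three of those atoms come from one partner and two from the other, so let us take the partners in turn.

The partner `CCC/[C:2](C)=[S+:6]/[O-:4]` holds the chain C2, S6, O4. C2 carries a methyl group and a propyl group and is drawn with a double bond to S6. S6 bears a formal positive charge, and O4, bonded to S6 alone, bears a formal negative charge. The alkyne `[CH:8]#[C:1]C(F)F` supplies C1 and C8, joined by a triple bond. C1 carries the difluoromethyl group, and C8 is the terminal carbon with its one hydrogen.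

Now look at the ends. The chain ends in C2 and O4, the alkyne offers C8 and C1, and joining end to end closes a ring. The product `CCC[C@:2]1(C)[CH:8]=[C:1](C(F)F)[O:4][S:6]1` tells us which way round this happens: C2 is bonded to C8, the carbon with the hydrogen, and O4 is bonded to C1, the carbon with the difluoromethyl group. The product is drawn as a closed ring of five atoms, and it bears no formal charges. Count the neighbours and you can check each atom. O4 now has two, S6 and C1. S6 keeps its two, C2 and O4. C1 and C8 have three each. C2 has four different neighbours: the methyl group, the propyl group, S6 and C8. The product is drawn with a defined configuration at that carbon.

Energies are electronic, at B3LYP-D3(BJ)/def2-SVP; the barrier is counted from the complex of the two partners; each number in a solvent rests on single points at the gas-phase geometries and is set against the gas phase; 0.5 kcal/mol or less counts as about the same. The calculation gives this step a barrier of 20.2 kcal/mol in the gas phase. With the conductor-like model, acetonitrile raises the barrier by 0.7 kcal/mol; toluene raises it by 0.4 kcal/mol: the second counts as about the same as in the gas phase. With SMD, acetonitrile lowers the barrier by 0.1 kcal/mol; toluene lowers it by 0.1 kcal/mol: both count as about the same as in the gas phase. The two continuum models part most for acetonitrile: SMD gives a barrier 0.8 kcal/mol lower than the conductor-like model. By charge is meant the IAO charge.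

The labelled atoms are C2, S6 and O4 of the oxygen-bearing partner and C1 and C8 of the alkyne; at them C2-C8 and O4-C1 form, C2-S6 drops to a single bond, and C8-C1 goes from a triple bond to a double bond.

Signs aside, the labelled atoms bear 0.33 e less charge at the transition state than at the reactant end of the path. Take 100 steps computed alike whose labelled atoms bear over 0.10 e less charge, signs aside, at the transition state: acetonitrile in the conductor-like model lowers the barrier in 31 of them, leaves it about the same in 36 and raises it in 33; this step is among the 33 with the higher barrier; in SMD acetonitrile leaves this step's barrier about the same.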